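In `C/[C:9](=[CH:8]/[C:5](c1ccncc1)=[O:3])[O:1][CH:2]=O>>C[C:9](/[CH:8]=[C:5](/c1ccncc1)[O:3][CH:2]=O)=[O:1]`, the bond O3-C2 has to be made and the bond O1-C2 has to be broken. The step drawn here, read from left to right, is a 1,5-shift of an acyl group between the two oxygens of an enol ester of a 1,3-dicarbonyl compound.

C2 leaves O1 and binds O3, and the chain between these two oxygens is rewritten: C5-C8 rises to a double bond, C9-O1 rises to a double bond, O3-C5 drops to a single bond and C8-C9 drops to a single bond. The methyl group stays on C9 and the pyridine ring stays on C5.

The saddle point and the minima on both sides were optimised at B3LYP-D3(BJ)/def2-SVP, and every other level here is a single point on those geometries. How high is the barrier at the level of the geometry, and what does each other level make of the same saddle point?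

Energies are given in electronic energy at B3LYP-D3(BJ)/def2-SVP in the gas phase, unless something else is named, and a barrier is counted from the reactant at its lowest located minimum. The calculation gives a barrier in electronic energy above the reactant at its lowest located minimum at B3LYP-D3(BJ)/def2-SVP in the gas phase that comes to 10.5 kcal/mol. Between the two sides stands a reaction energy of 0.1 kcal/mol in electronic energy between the separate, relaxed molecules of the two sides at B3LYP-D3(BJ)/def2-SVP in the gas phase.

What does B3LYP/6-31G(d) give for these structures? The saddle point carries a barrier in electronic energy above the reactant at its lowest located minimum at B3LYP/6-31G(d)//B3LYP-D3(BJ)/def2-SVP in the gas phase that comes to 9.8 kcal/mol. The two sides are set apart by a reaction energy of 0.3 kcal/mol in electronic energy between the separate, relaxed molecules of the two sides at B3LYP/6-31G(d)//B3LYP-D3(BJ)/def2-SVP in the gas phase. Against the level of the geometry, going from B3LYP-D3(BJ)/def2-SVP to B3LYP/6-31G(d)//B3LYP-D3(BJ)/def2-SVP, in electronic energy in the gas phase, moves the barrier, counted from the reactant at its lowest located minimum, by 0.7 kcal/mol, which counts as about the same.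

What stands at B3LYP-D3(BJ)/6-31G(d), on the same basis set? This single point holds a barrier in electronic energy above the reactant at its lowest located minimum at B3LYP-D3(BJ)/6-31G(d)//B3LYP-D3(BJ)/def2-SVP in the gas phase that comes to 10.0 kcal/mol. For the two sides it has a reaction energy of -0.1 kcal/mol in electronic energy between the separate, relaxed molecules of the two sides at B3LYP-D3(BJ)/6-31G(d)//B3LYP-D3(BJ)/def2-SVP in the gas phase. In turn, going from B3LYP-D3(BJ)/def2-SVP to B3LYP-D3(BJ)/6-31G(d)//B3LYP-D3(BJ)/def2-SVP, in electronic energy in the gas phase, moves the barrier, counted from the reactant at its lowest located minimum, by 0.5 kcal/mol, which counts as about the same.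

And with another functional on another basis set, PBE0-D3(BJ)/def2-TZVP? The step then shows a barrier in electronic energy above the reactant at its lowest located minimum at PBE0-D3(BJ)/def2-TZVP//B3LYP-D3(BJ)/def2-SVP in the gas phase that comes to 8.9 kcal/mol. Its two sides come with a reaction energy of -0.2 kcal/mol in electronic energy between the separate, relaxed molecules of the two sides at PBE0-D3(BJ)/def2-TZVP//B3LYP-D3(BJ)/def2-SVP in the gas phase. Here, going from B3LYP-D3(BJ)/def2-SVP to PBE0-D3(BJ)/def2-TZVP//B3LYP-D3(BJ)/def2-SVP, in electronic energy in the gas phase, lowers the barrier, counted from the reactant at its lowest located minimum, by 1.7 kcal/mol.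

One functional remains, on two basis sets. What does ωB97X-D/def2-SVP give? The answer is a barrier in electronic energy above the reactant at its lowest located minimum at ωB97X-D/def2-SVP//B3LYP-D3(BJ)/def2-SVP in the gas phase that comes to 12.8 kcal/mol, and the two sides stand at a reaction energy of 0.5 kcal/mol in electronic energy between the separate, relaxed molecules of the two sides at ωB97X-D/def2-SVP//B3LYP-D3(BJ)/def2-SVP in the gas phase. For this single point, going from B3LYP-D3(BJ)/def2-SVP to ωB97X-D/def2-SVP//B3LYP-D3(BJ)/def2-SVP, in electronic energy in the gas phase, raises the barrier, counted from the reactant at its lowest located minimum, by 2.2 kcal/mol.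

And ωB97X-D/def2-TZVP? The saddle point has a barrier in electronic energy above the reactant at its lowest located minimum at ωB97X-D/def2-TZVP//B3LYP-D3(BJ)/def2-SVP in the gas phase that comes to 12.2 kcal/mol, and the two sides have a reaction energy of 0.1 kcal/mol in electronic energy between the separate, relaxed molecules of the two sides at ωB97X-D/def2-TZVP//B3LYP-D3(BJ)/def2-SVP in the gas phase. Finally, going from B3LYP-D3(BJ)/def2-SVP to ωB97X-D/def2-TZVP//B3LYP-D3(BJ)/def2-SVP, in electronic energy in the gas phase, raises the barrier, counted from the reactant at its lowest located minimum, by 1.6 kcal/mol.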